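Student: Can you walk me through this step, `[CH2:3]=[CH:9]CN(c1[c:2]c(N)nc(Sc2c(nc(nc2OC)N)OC)n1)C(=O)C=C>>O(C)c1c(c(nc(N)n1)OC)Sc1nc2N(C[CH:9][CH2:3][c:2]2c(N)n1)C(=O)C=C`?

Tutor: Begin with the groups around the reacting atoms. C2 is a carbon of the pyrimidine ring, and it carries the unpaired electron and no hydrogen. One of its ring neighbours bears an amino group. The other bears the amide nitrogen, which also holds an acryloyl group and an allyl group. In that allyl group, C9 is the inner alkene carbon, joined to the methylene on nitrogen, and C3 is the terminal methylene.

Now compare the two drawings. C3-C2 forms, and no drawn bond breaks. C3-C9 drops to a single bond, and in the product the unpaired electron stands on C9. The drawing shows an attack of an aryl radical on an allyl group that closes a six-membered ring.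

Two questions come next. How far apart are C3 and C2 at the saddle point, and what has happened to C3-C9 there? The computed saddle point shows C3-C2 measuring 2.32 Å at the saddle, alongside C3-C9 measuring 1.35 Å at the saddle. For comparison, the drawn double bond appears as C3-C9 measuring 1.32 Å at the reactant end of the path. On the other side of the step, the structure has C3-C9 measuring 1.49 Å at the end of the path, alongside C3-C2 measuring 1.50 Å at the end of the path.

How large is the barrier, and how do the two sides of the step compare? For these energies, counting starts at the reactant-side minimum, in gas-phase electronic energy. OrbMol v2 (a neural network potential) gave both geometries and energies. The calculation yields a barrier of 4.8 kcal/mol. For the step as a whole, there is a reaction energy that comes to -41.6 kcal/mol between the path's two minima. The path was followed from one initial conformer. The potential approximates ωB97M-V in def2-TZVPD.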